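`C[C@H:4]([C:2]#N)[CH2:5][CH:1]=O`

C1-C2, C4-C2 and C5-C1 are the bonds to be made and broken in `C[C@H:4]([C:2]#N)[CH2:5][CH:1]=O>>C[CH:4]=[CH2:5].N#[C:2][CH:1]=O`. The steps of its class are taken from two public data sets and computed anew: those in which the same pattern of bonds between the same elements forms, breaks and changes in order. The reactant, the aldehyde `C[C@H:4]([C:2]#N)[CH2:5][CH:1]=O`, has a carbon chain that runs from the formyl carbon C1 through the methylene carbon C5 to the stereocentre C4 and ends in a methyl group. C4 carries four different substituents: a hydrogen, the methyl group, the cyano group attached through its carbon C2, and the chain through C5. C5 bears two hydrogens and stands between C4 and C1. C1 bears one hydrogen and a double bond to oxygen. C2 is joined to nitrogen by a triple bond and to C4 by a single bond. One molecule gives two in this step, and one bond forms while two break. C1-C2 forms and joins the formyl carbon to the nitrile carbon. C4-C2 breaks and the cyano group is lost from the stereocentre. C5-C1 breaks and the formyl carbon is lost from the chain. C4-C5 rises to a double bond. The reacting atoms are the four carbons C1, C2, C4 and C5, and at the saddle point they form a ring of four atoms. The carbon-oxygen double bond, the carbon-nitrogen triple bond and the methyl group stay as drawn, and every hydrogen stays on its carbon. In propene, `[CH2:5]=[CH:4]C`, the new double bond joins C4, which bears the methyl group and one hydrogen, to the terminal methylene C5, and no stereocentre remains. In formyl cyanide, `N#[C:2][CH:1]=O`, C1 now bears the cyano group through the new bond to C2, along with its hydrogen and its oxygen. Electronic energies in the gas phase, barriers from the minimum at the reactant end of the path; both levels on geometries from B3LYP-D3(BJ)/def2-SVP. The barrier of this step: 77.9 kcal/mol at B3LYP/def2-SVP; 77.3 kcal/mol at B3LYP-D3(BJ)/def2-SVP; the move, -0.6 kcal/mol. The 413 steps of its class computed alike show -0.5 kcal/mol in the median for that change, eight of ten between -1.3 kcal/mol and +0.1 kcal/mol: this step lies inside that span. The class's median move, -0.5 kcal/mol, is small: what counts on a next step of this class computed alike is the allowance: the barrier at B3LYP/def2-SVP with the median added came within 0.8 kcal/mol of the barrier at B3LYP-D3(BJ)/def2-SVP in eight of ten or more of these steps. For this step too the sum came within the allowance: 77.4 kcal/mol, 0.1 kcal/mol from its barrier at B3LYP-D3(BJ)/def2-SVP; taken as it is, the barrier at B3LYP/def2-SVP misses that at B3LYP-D3(BJ)/def2-SVP by 0.6 kcal/mol; this step is itself among the 413 steps counted.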